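Notes for later, the step as drawn: `O=C(N1C[C@@H](c2cc(c[n:3]c2)Cl)CC1)CCC(F)(F)F.[CH3:4][Br:9]>>c1c(cc(Cl)c[n+:3]1[CH3:4])[C@@H]1CN(CC1)C(CCC(F)(F)F)=O.[Br-:9]`.

The forecaster reasoned at once that two neutral partners would turn into an ion pair held only by mutual attraction. The change drawn is a displacement of halide from an alkyl halide by a pyridine-type nitrogen.

Reading the drawing: the substrate has a six-membered ring holding N3 and a chlorine, and that ring is joined through carbon to a five-membered saturated ring. The nitrogen of that second ring bears the amide group, whose chain ends in the trifluoromethyl group. In the bromomethane, C4 carries three hydrogens and Br9. N3-C4 forms and C4-Br9 breaks in the same step. In the product N3 bears a formal positive charge and Br9 stands as bromide.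

The forecaster pictured a late transition state with much of the charge transfer done. It expected C4-Br9 to be clearly stretched from its normal value. It expected N3-C4 to be rather short there, though well above its final length.

The forecaster argued that nothing would stabilise the charge developing between the partners, so the barrier should go up. The chlorine should draw density from the N3 lone pair and should raise the barrier a little. The forecaster assumed the saturated ring would change little. It judged the amide and trifluoromethyl groups too remote for direct electronic contact with N3. Bromide should be a good leaving group and the methyl carbon should be easy to reach, which should keep the barrier in check.

Now the calculated side. The origin of the energies and geometries is OrbMol v2, which is a neural network potential. For the energy further down, barriers count from the complex of the two partners, as gas-phase electronic energy, unless noted. And for these notes, bond orders (Wiberg) and charges were taken from GFN2-xTB.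

On the nitrogen side the calculation returns N3-C4 at 1.47 Å at the product end, against N3-C4 measuring 1.88 Å at the saddle point. The forecast of 1.98 Å for N3-C4 ended up 0.10 Å too long.

On the bromine side there is C4-Br9 measuring 1.94 Å at the reactant end of the path, against C4-Br9 measuring 2.52 Å at the saddle point. The forecast of 2.48 Å for C4-Br9 came out 0.04 Å too short.

The saddle point carries an N3-C4 bond order of 0.43 and a C4-Br9 bond order of 0.50.

Now the energy: this step has a barrier that comes to 32.4 kcal/mol. The blind guess of 24.0 kcal/mol for the barrier was 8.4 kcal/mol too low. The path began from a single initial conformer. The potential imitates ωB97M-V with def2-TZVPD.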